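Start with the groups on the reacting atoms in `C[CH:3]=[N+:5]=[N-:7].C[C:9](C)=[N:4]C(F)(F)F>>C[C@H:3]1[N:5]=[N:7][N:4](C(F)(F)F)[C:9]1(C)C`. What sits on C3? One methyl group and one hydrogen, and C3 is the carbon end of the diazo unit, joined by a double bond to N5. N5 carries the formal positive charge, and N7, the terminal nitrogen, carries the formal negative charge. Neither of these two nitrogens bears a group of its own. Now turn to the partner. What sits on C9? Two methyl groups, beside its double bond to N4. And on N4? One trifluoromethyl group, a carbon with three fluorines on it. You will notice that neither C9 nor N4 carries a hydrogen.

As drawn, from left to right, this step is a 1,3-dipolar cycloaddition of a diazo compound to an imine.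

Which atoms meet? Read the product, `C[C@H:3]1[N:5]=[N:7][N:4](C(F)(F)F)[C:9]1(C)C`, and trace its ring: it runs from C3 to N5, on to N7, on to N4, on to C9 and back to C3. Two bonds form. C3-C9 is the new bond between the two carbons, and N7-N4 is the new bond between the terminal nitrogen of the diazo unit and the imine nitrogen. What happens to the double bonds you began with? C3-N5 drops to a single bond, and C9-N4 drops to a single bond. N5-N7 is drawn as a double bond on both sides of the arrow, and the formal charges on N5 and N7 are gone from the product as drawn.

What does each reacting atom hold in the product? C3 keeps its methyl group and its hydrogen, has N5 and C9 as neighbours, and is drawn as a stereocentre. C9 keeps its two methyl groups and has N4 and C3 as neighbours. N4 keeps its trifluoromethyl group and has N7 and C9 as neighbours. So across C3-C9 you find one methyl group on one carbon and two on the other, and the trifluoromethyl group stands on the nitrogen next to C9. At the saddle point, C3, N5, N7, N4 and C9 form a ring of five atoms.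

How far a bond has come means the share that it has made of its change in Wiberg bond order between the path's two ends; energies are electronic, at B3LYP-D3(BJ)/def2-SVP, in the gas phase, counted from the complex of the two partners. 15.3 kcal/mol is the barrier, -17.7 kcal/mol the reaction energy. The saddle point has C3-C9 at 2.03 Å (bond order 0.49) and N7-N4 at 2.30 Å (bond order 0.24). There the two forming bonds have come 37% of their way on the mean; in its class, 53 steps computed alike, the median is 37% and eight of ten lie between 33% and 41%: this step lies inside that span. Of these steps the half with a reaction energy of -14.6 kcal/mol or under has its saddle points at a median of 34%, the other half at 40%: in this class the bonds have come less far at the saddle points of the more downhill steps; this step is of the more downhill half. Beside two other classes computed alike, from the most downhill on, each with its median reaction energy and the median of how far the bonds have come at its saddle points: a Curtius rearrangement, 222 steps: -47.6 kcal/mol, 34%; this step's class, 53 steps: -14.6 kcal/mol, 37%; a retro-hetero-Diels-Alder loss of carbon dioxide from a 3,6-dihydro-2-pyranone to a diene, 494 steps: -0.4 kcal/mol, 53%. In 60 of every 100 steps of this step's class the bond that stands in C3-C9's place is further along at the saddle point than the one in N7-N4's, in 0 the other way round; in 40 the two are level or no call can be made; in this step C3-C9 is the further along. A next step of this step's class has 4 points to allow for around the class's median: eight of ten or more of its steps keep within that; less far the more downhill that next step is. At the more reliable ωB97M-V/def2-TZVP the median reaction energy for the Curtius rearrangement would be about -56 kcal/mol in place of -47.6 kcal/mol.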